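A sulfonyl group, two methylene carbons, a methyl group and a para-bromophenyl group sit on or next to the reacting atoms in the step as drawn: `C[C:8]1=[CH:9][CH:7]=[C:1](c2ccc(Br)cc2)[CH2:2][S:10](=O)(=O)[CH2:3]1>>C[C:8](/[CH:9]=[CH:7]\[C:1](c1ccc(Br)cc1)=[CH2:2])=[CH2:3].O=[S:10]=O`.

The step drawn here, read from left to right, is a cheletropic loss of sulfur dioxide from a 2,7-dihydrothiepine 1,1-dioxide to a hexa-1,3,5-triene whose middle double bond is cis along the chain.

What does the ring of the reactant hold? The reactant, `C[C:8]1=[CH:9][CH:7]=[C:1](c2ccc(Br)cc2)[CH2:2][S:10](=O)(=O)[CH2:3]1`, is a seven-membered ring of six carbons and one sulfur. S10 bears two oxygens, each drawn with a double bond, and its two ring neighbours are the methylene carbons C2 and C3. Each of these two carbons carries two hydrogens and has no other substituent.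

What stands next to those methylene carbons? C2 is bonded to C1, which bears the para-bromophenyl group. C3 is bonded to C8, which bears the methyl group. C7 and C9 link C1 to C8, and each of them carries one hydrogen. The two ring double bonds are C1-C7 and C9-C8.

Which bonds to sulfur change? C2-S10 breaks, and C3-S10 breaks. These are the two bonds that the drawing has breaking, and no new connection between atoms appears anywhere in the step.

What happens along the carbon framework? C2-C1 rises to a double bond, as do C7-C9 and C8-C3. C1-C7 drops to a single bond, and C9-C8 drops to a single bond.

What is new in the products? C2 and C3 now bear no sulfur and stand as the two methylene ends of the open chain `C=C(C)/C=C\C(=C)c1ccc(Br)cc1`, and S10 with its two oxygens is `O=S=O`.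

The two barriers told here count from the reactant at its lowest located minimum; in this class one molecule passes through the saddle point; all at B3LYP-D3(BJ)/def2-SVP, geometries and harmonic frequencies too, as an ideal gas at 298.15 K and 1 atm. From electronic to Gibbs free energy a barrier adds three changes: zero-point energy, thermal enthalpy, and entropy times minus the temperature. In free energy the barrier of this step reads 18.8 kcal/mol, in electronic energy 23.2 kcal/mol: they differ by the correction, -4.4 kcal/mol. Counted over 109 of the class's steps, the correction has a median of -4.0 kcal/mol; the middle four fifths reach from -4.7 kcal/mol to -3.1 kcal/mol; the step told here lies inside that range. The rule to carry over: electronic barrier less 4.0 kcal/mol gives the barrier in free energy, within 0.9 kcal/mol for at least four in five counted steps. The rule's answer for this step is 19.2 kcal/mol, the calculated barrier 18.8 kcal/mol; they part by 0.4 kcal/mol: inside the margin. With the geometries unchanged, a better level, ωB97M-V/def2-TZVP, gives this step an electronic barrier of 39.7 kcal/mol.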